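On the reacting atoms of `C[CH:5](C)[N+:9](N)(N)/C=[C-:2]/N>>C[CH:5](C)/[C:2](N)=C\[N:9](N)N` sit an isopropyl group and two amino groups at N9, and a single amino group at C2. In this step a carbon-carbon bond forms and a carbon-nitrogen bond breaks; the steps of its class, steps that start from one molecule, taken from a public data set and computed anew, all share this pattern of bonds between the same elements. The sorting looks at the changing bonds and at which of them share an atom, at nothing beyond in the molecule; the members hold up to 10 non-hydrogen atoms. The reactant is one molecule with two formal charges: N9 is a nitrogen with a formal positive charge, and C2 is a carbon with a formal negative charge. The isopropyl group is bound to N9 through its central carbon, C5, which carries one hydrogen and two methyl groups. N9 is also bound to a vinyl carbon bearing one hydrogen, and that carbon is double-bonded to C2, so N9 and C2 stand at the two ends of a three-atom chain. Besides that double bond, C2 has only its bond to the amino group. In the step, C5-N9 breaks and C5-C2 forms. In the product `C[CH:5](C)/[C:2](N)=C\[N:9](N)N`, C2 bears the isopropyl group beside its amino group, N9 is a neutral nitrogen, and both formal charges are gone. Counted from the minimum at the reactant end of the path: electronic energies, gas phase, geometries from B3LYP-D3(BJ)/def2-SVP throughout. This step's barrier is 46.7 kcal/mol at M06-2X/def2-TZVP and 46.9 kcal/mol at ωB97M-V/def2-TZVP: it moves by +0.2 kcal/mol. The class's own record, 155 steps computed alike: a median move of -0.4 kcal/mol, eight of ten from -1.3 kcal/mol to +1.2 kcal/mol: this step lies inside that span. A small median move, -0.4 kcal/mol: what counts on a next step of this class computed alike is the allowance, 1.6 kcal/mol around the barrier at M06-2X/def2-TZVP with the median added: it held in eight of ten or more of these steps. This step's own two misses: 0.2 kcal/mol with nothing added, 0.6 kcal/mol with the median added (46.3 kcal/mol against 46.9 kcal/mol); the second is within the allowance; on this step the median added makes the miss larger, not smaller. The 155 steps counted include this step.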